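`FC(F)(F)c1cc[c:8]([S@+:7]([CH2-:4])[CH2:6][CH3:1])cc1`

The reacting atoms of this case lie around one sulfur centre, S7, which bears an aryl ring through C8, and that ring has a trifluoromethyl group para to C8: `FC(F)(F)c1cc[c:8]([S@+:7]([CH2-:4])[CH2:6][CH3:1])cc1>>FC(F)(F)c1cc[c:8]([S:7][CH3:4])cc1.[CH2:6]=[CH2:1]`. The step drawn here, read from left to right, is an alpha',beta elimination of a free sulfonium ylide over five centres, the ylide carbon taking the beta hydrogen, giving an alkene and a sulfide.

The reactant `[CH2-:4][S@+:7]([CH2:6][CH3:1])[c:8]1ccc(C(F)(F)F)cc1` is a single molecule, neutral overall, with a formal positive charge on S7 and a formal negative charge on C4, the methylene carbon bonded to S7. S7 is drawn as a stereocentre. The ethyl group on S7 is attached through C6, and its terminal carbon C1 carries H1, the beta hydrogen. Read along the chain, C4, S7, C6, C1 and H1 are the five centres. The product side holds two separate molecules, neither with a formal charge. One is the aryl methyl sulfide `[CH3:4][S:7][c:8]1ccc(C(F)(F)F)cc1`, in which C4 is a methyl carbon carrying the former H1. The other is ethene, `[CH2:6]=[CH2:1]`, built from C6 and C1. One new bond stands on the product side: H1-C4 forms. Two bonds are gone: the H1-C1 bond breaks, and C6-S7 breaks. C1-C6, single in the reactant, rises to a double bond. The stereocentre drawn at S7 has no counterpart in the drawn sulfide.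

The class is one in which one molecule becomes two; the geometries, the harmonic frequencies and the energies all come from one level, B3LYP-D3(BJ)/def2-SVP in the gas phase; each reaction energy is the difference between the separate, relaxed molecules of the two sides: what the product side has, less what the reactant side has; the free energies refer to 298.15 K and to ideal gases at 1 atm each; by the entropy term is meant minus the temperature times the step's change of entropy: plus where entropy falls, minus where it rises. This step has an electronic reaction energy of -30.5 kcal/mol; in free energy it stands at -42.5 kcal/mol: a correction of -12.0 kcal/mol. One molecule ends as two, so vibration has turned into free motion: the entropy term alone comes to -10.9 kcal/mol; zero-point energy and thermal enthalpy account for the other -1.1 kcal/mol of the correction. Over 8,900 computed steps of every class in which one molecule becomes two (up to 27 non-hydrogen atoms), the corrections have -15.2 kcal/mol as their median, and four in five of them lie from -17.1 kcal/mol to -13.4 kcal/mol; for a similar step of a class not counted here the rule by the count of molecules says: take 15.2 kcal/mol off its electronic reaction energy; margin 1.9 kcal/mol. That margin comes from the steps counted, most of which lose a small molecule, and does not hold for every class: many steps that split a molecule take off about 18 kcal/mol. In this class by itself 62 steps are counted: a median correction of -13.0 kcal/mol, with four in five from -13.9 kcal/mol to -12.0 kcal/mol; this step lies at the upper end of that range. Knowing the class sharpens the estimate: take 13.0 kcal/mol off the electronic reaction energy of a further step to reach the one in free energy, margin 1.0 kcal/mol (that range's widest reach from the median: at least four in five of the counted corrections are inside that margin); what the margin covers is the correction's spread, not the error of a reaction energy. Worked on this step, the rule by the count of molecules gives -45.7 kcal/mol; the calculation has -42.5 kcal/mol; the two lie 3.2 kcal/mol apart, outside the count's margin of 1.9 kcal/mol. The class's rule on this step: -30.5 kcal/mol less 13.0 kcal/mol gives -43.5 kcal/mol, which lies 1.0 kcal/mol from the computed -42.5 kcal/mol, inside the class's margin of 1.0 kcal/mol; on this step the class's rule is the closer of the two.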